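`C[SiH2:1][CH2:6]/[CH:4]=[CH:5]/c1ccoc1>>C[SiH2:1][C@H:5](c1ccoc1)[CH:4]=[CH2:6]`

`C[SiH2:1][CH2:6]/[CH:4]=[CH:5]/c1ccc(F)cc1>>C[SiH2:1][C@H:5](c1ccc(F)cc1)[CH:4]=[CH2:6]`

Each of the two reactions drawn here, read from left to right, is a 1,3-silyl shift of an allylsilane.

The single change between the two structures is the group on C5: the 3-furyl member carries a 3-furyl ring there, the 4-fluorophenyl member a 4-fluorophenyl ring. The furan ring has five atoms, one of them oxygen, and is joined to C5 through a carbon one atom removed from that oxygen. The benzene ring has six carbons, with fluorine para to the carbon joined to C5. The remainder of each reactant is identical. Si1 bears a methyl group and two hydrogens and is bonded to the methylene carbon C6; C6 is bonded to C4, and C4 is double-bonded to C5. In both reactions Si1-C5 forms and Si1-C6 breaks, so silicon passes from one end of the three-carbon chain to the other. C4-C5 drops to a single bond, and C6-C4 rises to a double bond. The changed group therefore sits directly on a reacting atom, the carbon that gains the bond to silicon. In each product, C5 bears Si1, a hydrogen, the ring and C4, which makes it a stereocentre with four different substituents. C6 is now the methylene end of a terminal vinyl group.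

One set of geometries, from B3LYP-D3(BJ)/def2-SVP, serves both kinds of energy, and the harmonic frequencies come from there too; either member's barrier starts from the reactant at its lowest located minimum; every barrier below is computed at B3LYP-D3(BJ)/def2-SVP in the gas phase; two barriers that lie 1.0 kcal/mol or less apart count as too close to call; 298.15 K and 1 atm, ideal gas, are the conditions of the free energies. In electronic energy, the 3-furyl member has a barrier of 50.9 kcal/mol and the 4-fluorophenyl member one of 47.9 kcal/mol; the gap is 3.0 kcal/mol, and the lower barrier is the 4-fluorophenyl member's. For the 3-furyl member the barrier in free energy is 50.5 kcal/mol, for the 4-fluorophenyl member it is 48.2 kcal/mol: the two lie 2.3 kcal/mol apart, and the 4-fluorophenyl member has the lower barrier. Between electronic energy and free energy the two barriers move by -0.4 kcal/mol (the 3-furyl member) and +0.3 kcal/mol (the 4-fluorophenyl member); the gap, the 4-fluorophenyl member's barrier less the 3-furyl member's, goes from -3.0 kcal/mol to -2.3 kcal/mol: a move of 0.7 kcal/mol. Over 245 counted pairs, made of 186 reactions of this class, a gap moves by 0.3 kcal/mol in the median where a barrier moves by 0.4 kcal/mol (sizes alone), and by 0.6 kcal/mol or less in eight pairs of ten; among the 158 pairs with a called gap in electronic energy the order is the same in free energy for 145, the other way round for none and too close to call for 13; this pair is among those counted. As for a further pair of this class, the gap in electronic energy stands for the gap in free energy, give or take 0.6 kcal/mol in eight cases of ten; the barriers themselves move somewhat further: 0.4 kcal/mol in the median against 0.3 kcal/mol, less than twice as far; the 0.6 kcal/mol comes from the spread of the gaps' moves and says nothing of the error of the harmonic treatment. This pair's gap moves by 0.7 kcal/mol, beyond the allowance of 0.6 kcal/mol; and the order stands: the lower barrier is the 4-fluorophenyl member's in electronic energy and in free energy.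

How often such an estimate holds was counted on some computed cases of the class; for further cases it may hold less often.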